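Take this structure, `Cc1cc(-c2cc([C:5](=O)[NH:7][C@@H:3]3[CH2:8][CH2:4][C@H:2]([CH2:6][OH:11])[CH2:10][CH2:9]3)c3c(C)noc3n2)c(C)o1`, and a student's short question: how tall is the barrier for the ring at its far end? Start at the furan ring with its methyl groups, cross the bond into the pyridine ring fused to the methyl-bearing isoxazole, and step out along carbonyl carbon C5 to N7, which holds H7. N7-C3 then brings you into the moving part, the cyclohexane ring C3-C9-C10-C2-C4-C8, where C2 sits across from C3 and carries C6, and C6-O11 ends the walk at a hydroxyl group. The step is a cyclohexane ring leaving its chair. The chair is the one in which N7 on C3 is axial and C6 on C2 is equatorial. A chair with an axial group need not be the lower of the ring's two chairs. The geometries and energies are those of OrbMol v2, a neural network potential.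

A forecaster looked at the drawing and the motion alone. It took a bare ring as the yardstick and treated the axial amide nitrogen as the main disturbance: contacts with the axial hydrogens on its own face already raised the starting chair, and leaving the chair relieved part of that, which ought to lower both the barrier and the end energy. The amide could turn to ease its contacts, the distant aromatic group hardly mattered, and the equatorial hydroxymethyl group lost little in a twist-boat. In a boat-like form the two same-face groups could lean together, letting O11 reach the amide carbonyl oxygen in a gas-phase hydrogen bond, yet that needed a special arrangement, so the forecaster gave it partial credit. The eclipsed, half-chair-like transition state gained less from these effects than the end form did, so the forecaster set the barrier somewhat under the bare ring's value and the end energy a little under it too.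

Now turn from the forecast to the calculation, and follow the ring atoms first, the energies after. The two minima are a chair and a boat-like form. N7-C3 turns as well on the way. At the transition state H7···O11 stands at 1.9 Å; it is 4.0 Å in the chair and 2.0 Å in the boat-like form. The ring's puckering amplitude moves from 0.56 Å through 0.58 Å in the transition state to 0.71 Å. Barriers count from the starting minimum, in gas-phase electronic energy, unless noted. The path crosses a saddle point 7.1 kcal/mol above the start in electronic energy. The path began from a single starting conformer. On the barrier in electronic energy the forecaster named 9.6 kcal/mol, which is 2.5 kcal/mol too high. The end lies 4.6 kcal/mol above the start in electronic energy. The guess for end minus start in electronic energy, 4.0 kcal/mol, ended up 0.6 kcal/mol too low. That leaves 2.5 kcal/mol in electronic energy for the reverse step. The potential was trained to match ωB97M-V with def2-TZVPD. Adding thermal terms gives a barrier of 8.2 kcal/mol in free energy at 298 K, low modes treated after Grimme, and the free energy of the step at 298 K comes to 5.6 kcal/mol. The step ends before the opposite chair, which was left out.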